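`Fc1cc(F)cc([S@:8]([CH2:2][CH:9]=[CH2:4])=[O:3])c1`

C4-O3 has to form and C2-S8 has to break in this reaction: `Fc1cc(F)cc([S@:8]([CH2:2][CH:9]=[CH2:4])=[O:3])c1>>Fc1cc(F)cc([S:8][O:3][CH2:4][CH:9]=[CH2:2])c1`. As drawn, from left to right, this step is a [2,3]-sigmatropic rearrangement of an allylic sulfoxide or selenoxide (the Mislow-Evans type).

What is the reactant? It is a sulfoxide whose sulfur, S8, is drawn with a defined configuration and carries three groups: the oxygen O3 through a double bond, an aryl ring and an allyl chain. The chain is attached through its methylene carbon C2. From there it runs on to the methine carbon C9, and C9 is double-bonded to the terminal methylene carbon C4.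

Which atoms react? They are O3, S8, C2, C9 and C4, joined as a chain with O3 at one end and C4 at the other. The aryl ring stands outside that chain and bears two fluorine atoms, each meta to the sulfur.

What becomes of the allyl chain? The oxygen takes up its alkene end, C4, and the sulfur gives up C2. The double bond shifts along with them: C9-C2 rises to a double bond and C4-C9 drops to a single bond. The sulfur keeps its oxygen, drawn with a double bond in the reactant and a single bond in the product.

What is new in the product? An open chain of sulfur, oxygen and carbon: S8 bears the aryl ring and O3 alone, O3 bears C4, and C4 is now a methylene group on oxygen. C2 is the terminal methylene of the new alkene, and the configuration mark at sulfur is gone.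

The geometries come from B3LYP-D3(BJ)/def2-SVP; the barriers, electronic energies in the gas phase, count from the reactant at its lowest located minimum. This step's barrier is 23.4 kcal/mol at M06-2X/def2-TZVP and 24.3 kcal/mol at ωB97M-V/def2-TZVP: it moves by +0.9 kcal/mol. In its class, 63 steps computed alike, the same change comes to +0.4 kcal/mol in the median and to between -0.3 kcal/mol and +1.0 kcal/mol in eight of ten: this step lies inside that span. The class's median move, +0.4 kcal/mol, is small: what counts on a next step of this class computed alike is the allowance: the barrier at M06-2X/def2-TZVP with the median added came within 0.7 kcal/mol of the barrier at ωB97M-V/def2-TZVP in eight of ten or more of these steps. For this step the sum is 23.8 kcal/mol and the barrier at ωB97M-V/def2-TZVP 24.3 kcal/mol: 0.5 kcal/mol apart, within the allowance; without the median added the miss is 0.9 kcal/mol; this step is one of the 63 steps counted.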